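In the reaction `Clc1cc(cc2N[C@H](N(Cc3ccccc3)S(=O)(c12)=O)[C:8](=O)[O-:4])Cl.c1c([CH2:9][Br:3])ccc(c1)F>>[O:4]([CH2:9]c1ccc(F)cc1)[C:8](=O)[C@@H]1Nc2c(S(=O)(N1Cc1ccccc1)=O)c(cc(Cl)c2)Cl.[Br-:3]`, how far apart are the reacting atoms at the transition state, how far has each bond changed there, and how high is the barrier?

In kind, the step is a displacement of halide from an alkyl halide by a carboxylate.

Read from the drawn structures, two bonds change: O4-C9 forms and C9-Br3 breaks. O4 is the oxygen that bears the formal negative charge in the carboxylate of the substrate. The carboxylate carbon, C8, carries a second oxygen and is bonded to a ring carbon that bears two nitrogens, one with a hydrogen and one with a benzyl group. The same ring holds a sulfonyl group and is fused to a benzene ring with two chlorines. In the other reactant, C9 is a methylene carbon between bromine and a fluorophenyl ring. The products are a neutral ester and bromide.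

Three questions open up from these structures. How long are the two reacting bonds at the transition state? What angle do O4 and Br3 make at C9? Which partner gives up charge?

The carbon-bromine bond gives one reference, with C9-Br3 at 1.98 Å at the path's start. The new carbon-oxygen bond gives the other, with O4-C9 at 1.44 Å at the path's end. Between these two pictures stand lengths of 1.90 Å for O4-C9 and 2.67 Å for C9-Br3 in the transition structure. The three reacting atoms form an angle O4-C9-Br3 of 161° at the saddle point.

How far has each bond changed in that picture? For this measure, bond orders (Wiberg) and charges were computed with GFN2-xTB. The forming and breaking bonds show an O4-C9 bond order of 0.39 at the saddle point and a C9-Br3 bond order of 0.38. The bond from the carboxylate carbon to the reacting oxygen also enters the question, and it has a C8-O4 bond order of 1.41.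

Which partner supplies the electrons? The substrate has given up charge at the saddle point, and the fluorobenzyl bromide has taken up charge at the saddle point.

How high, then, is the barrier? For this energy, barriers count from the partners' complex, in gas-phase free energy (low modes treated after Grimme, 298 K, 1 atm), where nothing else is named. OrbMol v2 (a neural network potential) supplied the energies and geometries. The calculation assigns this step a barrier of 22.8 kcal/mol. The path was followed from one starting conformer. The potential stands in for ωB97M-V/def2-TZVPD.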